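Both reactions start from the same ring, `C[C:5]1=[N+:7]([O-:1])CCC1`, a cyclic nitrone whose carbon C5 carries a methyl group and whose oxygen O1 stands on N7. The methyl member is drawn as `C[C:5]1=[N+:7]([O-:1])CCC1.C/[CH:6]=[CH:2]/C>>C[C@:5]12CCC[N:7]1[O:1][C@H:2](C)[C@H:6]2C`, and the nitro member as `C[C:5]1=[N+:7]([O-:1])CCC1.C/[CH:2]=[CH:6]/[N+](=O)[O-]>>C[C@@:5]12CCC[N:7]1[O:1][C@@H:2](C)[C@@H:6]2[N+](=O)[O-]`. In both, the alkene carbons are C6 and C2, C2 carries a methyl group, and C5-C6 and O1-C2 are the two bonds that form. The one change is the group on C6, methyl in one member and nitro in the other. The varied group sits directly on a reacting atom, and the alkene carbon next to it, C2, is the other reacting atom of the alkene.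

From these structures the forecaster reasoned that the nitro group would draw electron density out of the alkene and lower its empty orbital. It expected the interaction with the filled orbital of the nitrone to become much stronger. It reasoned that the nucleophilic oxygen O1 would attack C2 as the electrophilic position. The forecaster expected the two methyl groups of the other alkene to raise its orbitals. A dialkyl alkene meeting a fully substituted nitrone carbon should react sluggishly, in the forecaster's view. The forecaster expected a lower barrier for the nitro member, with a gap of definite size.

Unless something else is named, an energy here is an electronic energy at ωB97M-V/def2-TZVP on geometries from B3LYP-D3(BJ)/def2-SVP in the gas phase and a barrier is counted from the separated molecules. The blind forecast that the nitro member would have the lower barrier holds: the barrier in electronic energy above the separated molecules at ωB97M-V/def2-TZVP//B3LYP-D3(BJ)/def2-SVP in the gas phase for the methyl member, 16.9 kcal/mol, is higher than that for the nitro member, 0.7 kcal/mol. On the size of the gap, the blind forecast of 8.0 kcal/mol for the gap by which the nitro member would lie below the other, both barriers taken in electronic energy above the separated molecules at ωB97M-V/def2-TZVP//B3LYP-D3(BJ)/def2-SVP in the gas phase, came out 8.2 kcal/mol too small. In the calculation, the barrier in electronic energy above the separated molecules at ωB97M-V/def2-TZVP//B3LYP-D3(BJ)/def2-SVP in the gas phase of the nitro member lies 16.2 kcal/mol below that of the methyl member.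

Now the two transition states. The group varies on C6, and the bond to look at next is C5-C6, the one that this carbon makes to the nitrone. C5-C6 at the transition state of the nitro member, 2.37 Å, is longer than that bond at the transition state of the methyl member, 2.19 Å. O1-C2 closes the ring at the other alkene carbon. At that bond, O1-C2 at the transition state of the methyl member, 2.05 Å, is longer than that bond at the transition state of the nitro member, 1.74 Å.

Bond orders are Wiberg bond orders in the IAO basis, at B3LYP-D3(BJ)/def2-SVP. On that measure, C5-C6 and O1-C2 are about equally far along at the transition state of the methyl member, and O1-C2 is further along than C5-C6 at the transition state of the nitro member. For the evenness of the two forming bonds, the synchronicity at the transition state of the methyl member, 0.98, is larger than that at the transition state of the nitro member, 0.62. The overall progress of the pair comes next: the mean share of their change in bond order that the two forming bonds have made at the transition state of the methyl member, 41%, and that at the transition state of the nitro member, 45%, are about the same. Along the path, the transition state is central in both members. The step ends at a bicyclic product in each member, and the reaction energy in electronic energy between the separate, relaxed molecules of the two sides at ωB97M-V/def2-TZVP//B3LYP-D3(BJ)/def2-SVP in the gas phase for the methyl member, -30.2 kcal/mol, and that for the nitro member, -30.8 kcal/mol, are about the same.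

Does the O1-C2 distance at the transition state go along with the barrier?

In this pair the lower barrier in electronic energy above the separated molecules at ωB97M-V/def2-TZVP//B3LYP-D3(BJ)/def2-SVP in the gas phase goes with the shorter O1-C2 distance at the transition state.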